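The reactant `C/[CH:2]=[CH:1]/[CH2:3][CH2:8]/[CH:7]=[CH:4]/C1CC1` is a chain of six reacting carbon atoms with a double bond at either side of a central pair of methylene groups. C2 carries a methyl group, and C4 carries a cyclopropyl ring of three carbon atoms. C3 and C8 are the two methylene carbons, joined to each other. In the product `C[C@H:2]([CH:1]=[CH2:3])[C@H:4](C1CC1)[CH:7]=[CH2:8]` the methyl group and the cyclopropyl ring stand on neighbouring carbon atoms, each of which also bears a vinyl group. Reading one structure against the other gives the bond changes. C2-C4 forms and C3-C8 breaks. C1-C3 rises to a double bond, and so does C8-C7. C2-C1 drops to a single bond, as does C7-C4. The reacting atoms form a ring of six at the transition state, in a chair shape.

What would one expect from the structures alone? The forecaster reasoned that the methyl and cyclopropyl groups stabilise radical character at the ends of the two allyl-like fragments, and it reasoned that the cyclopropyl group does so especially well. The breaking of the bond between the methylene groups was therefore expected to run ahead of the making of the new bond. The forecaster argued that two disubstituted alkenes are exchanged for two monosubstituted ones, so that the product should be less stable than the reactant. A late transition state was expected for that reason. For the barrier, the forecaster thought that the substituents would take something off the cost of an unsubstituted diene and that the unfavourable reaction energy would add something back. The forecaster pictured a single transition state with no intermediate, so the path should run in one stage.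

Two conventions are needed for the walk along the path: bond orders are Wiberg bond orders in the IAO basis, and barriers are counted from the minimum at the reactant end of the path; unless something else is named they are given in electronic energy, in the gas phase, at B3LYP-D3(BJ)/def2-SVP. The place to look near the reactant end is the pair of distances across the ring, one between the substituted carbons and one between the methylene carbons: 4% into the stretch of the path in which the bonds change, the electronic energy at B3LYP-D3(BJ)/def2-SVP in the gas phase stands at 13.9 kcal/mol above the minimum at the reactant end of the path; C2-C4 is 2.54 Å long (bond order 0.06), C3-C8 is 1.61 Å long (0.93). The same two distances are then the thing to watch at the top of the profile, where 51% into that stretch the energy stands at 35.9 kcal/mol; C2-C4 is 2.14 Å long (bond order 0.45), C3-C8 is 2.17 Å long (0.40). The climb in the calculation comes out as a barrier of 35.9 kcal/mol in electronic energy above the minimum at the reactant end of the path at B3LYP-D3(BJ)/def2-SVP in the gas phase. A single-point energy on the same geometries gives a barrier of 41.3 kcal/mol in electronic energy above the minimum at the reactant end of the path at ωB97M-V/def2-TZVP//B3LYP-D3(BJ)/def2-SVP in the gas phase. On the height of the climb, the blind forecast of 35.0 kcal/mol for the barrier in electronic energy above the minimum at the reactant end of the path at B3LYP-D3(BJ)/def2-SVP in the gas phase was 0.9 kcal/mol too low, which counts as a hit. Where on the path does the saddle point lie? The transition state comes at 51% of the stretch of the path in which the bonds change. As to that location, the blind forecast that the transition state would be late does not hold: judged by how far the bond changes have come, the transition state is central. How are the two sigma bonds timed against each other? In the computed bond orders, C3-C8 is half changed at 45% of the stretch of the path in which the bonds change, and C2-C4 is half changed at 53% of that stretch. Concerning the sequence, the blind forecast that C3-C8 would change before C2-C4 along the path has the numbers leaning in its favour: they put C3-C8 ahead, though not by enough on every measure for a firm call. The forecast that the path would run in one stage holds: the path has a single stage.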